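`COC(=O)[C:3]([C:1](C1CCCC1)=[CH2:7])=[N+:5]=[N-:6]`

Start with the atoms that react. C3 carries the ester group and the diazo unit, whose inner nitrogen N5 bears the formal positive charge and whose outer nitrogen N6 bears the formal negative charge. C3 is also bonded to C1, which carries a cyclopentyl ring and a double bond to the methylene end, C7. The reaction as drawn is `COC(=O)[C:3]([C:1](C1CCCC1)=[CH2:7])=[N+:5]=[N-:6]>>COC(=O)[C:3]1=[C:1](C2CCCC2)[CH2:7][N:6]=[N:5]1`.

The step drawn here, read from left to right, is a 1,5-electrocyclisation of a vinyldiazo compound to a 3H-pyrazole.

What must change to get from the left side to the right? The open chain runs C7, C1, C3, N5, N6, so its two ends can join. C7-N6 is the new bond, and it closes a ring of five atoms. C1-C3 rises to a double bond. C7-C1 drops to a single bond, and so does C3-N5. In the product, C3 still carries the ester group and is bonded to N5, C1 still carries the cyclopentyl ring, and C7 is a methylene group between C1 and N6.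

Where do the structures come from? The saddle point and the minima on both sides were optimised at B3LYP-D3(BJ)/def2-SVP, and every other level here is a single point on those geometries. Two questions are open: how high is the barrier, and how far does the number differ from level to level?

What follows is electronic energy at B3LYP-D3(BJ)/def2-SVP in the gas phase wherever nothing else is named, with each barrier counted from the reactant at its lowest located minimum. The ring closure has a barrier of 26.0 kcal/mol in electronic energy above the reactant at its lowest located minimum at B3LYP-D3(BJ)/def2-SVP in the gas phase.

What do the other levels give for the same saddle point? The first single point yields a barrier of 25.0 kcal/mol in electronic energy above the reactant at its lowest located minimum at PBE0-D3(BJ)/def2-TZVP//B3LYP-D3(BJ)/def2-SVP in the gas phase. The second yields a barrier of 26.7 kcal/mol in electronic energy above the reactant at its lowest located minimum at ωB97M-V/def2-TZVP//B3LYP-D3(BJ)/def2-SVP in the gas phase. The third yields a barrier of 27.6 kcal/mol in electronic energy above the reactant at its lowest located minimum at ωB97X-D/def2-SVP//B3LYP-D3(BJ)/def2-SVP in the gas phase.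

How do the two ends of the step stand against each other? For the open chain and the ring, the calculation has a reaction energy of -5.2 kcal/mol in electronic energy between the separate, relaxed molecules of the two sides at B3LYP-D3(BJ)/def2-SVP in the gas phase. Single points on the same minima yield a reaction energy of -11.0 kcal/mol in electronic energy between the separate, relaxed molecules of the two sides at PBE0-D3(BJ)/def2-TZVP//B3LYP-D3(BJ)/def2-SVP in the gas phase and a reaction energy of -12.1 kcal/mol in electronic energy between the separate, relaxed molecules of the two sides at ωB97M-V/def2-TZVP//B3LYP-D3(BJ)/def2-SVP in the gas phase. The remaining single point comes to a reaction energy of -11.1 kcal/mol in electronic energy between the separate, relaxed molecules of the two sides at ωB97X-D/def2-SVP//B3LYP-D3(BJ)/def2-SVP in the gas phase.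

How large is each shift of the barrier from the level of the geometry? Take the levels in the same order as before. Set against B3LYP-D3(BJ)/def2-SVP, PBE0-D3(BJ)/def2-TZVP//B3LYP-D3(BJ)/def2-SVP moves the barrier, counted from the reactant at its lowest located minimum, by 0.9 kcal/mol, which counts as about the same, both in electronic energy in the gas phase. Next, set against B3LYP-D3(BJ)/def2-SVP, ωB97M-V/def2-TZVP//B3LYP-D3(BJ)/def2-SVP moves the barrier, counted from the reactant at its lowest located minimum, by 0.7 kcal/mol, which counts as about the same, both in electronic energy in the gas phase. Finally, set against B3LYP-D3(BJ)/def2-SVP, ωB97X-D/def2-SVP//B3LYP-D3(BJ)/def2-SVP raises the barrier, counted from the reactant at its lowest located minimum, by 1.6 kcal/mol, both in electronic energy in the gas phase.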